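How does the silicon group get from one end of this three-carbon chain to the other, and how high is the pass on the way?

Let us start at the reactant end of the path, with the molecule as it is drawn and every bond still in its place. The reaction is `FC(F)(F)/[CH:5]=[CH:4]/[CH2:9][Si:8](F)(F)F>>FC(F)(F)[C@@H:5]([CH:4]=[CH2:9])[Si:8](F)(F)F`. Read the left side from the trifluoromethyl group onward. That group stands on C5, C5 is joined by a double bond to C4, C4 is joined by a single bond to the methylene carbon C9, and C9 carries Si8, which bears three fluorine atoms. Now read the right side. Si8 with its three fluorines stands on C5, C5 still carries the trifluoromethyl group and a hydrogen, and C4 and C9 now share the double bond, with C9 as a methylene end. The three carbons C5, C4 and C9 stay joined as one chain, and the silicon moves from one end of that chain to the other.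

As drawn, from left to right, this step is a 1,3-silyl shift of an allylsilane.

Si8 changes partners: Si8-C5 forms and Si8-C9 breaks. In the same step, C9-C4 rises to a double bond and C4-C5 drops to a single bond. The drawing gives all of this. Open are the place of the transition state on the path and its height.

We need two conventions for the walk along the path. Barriers are counted from the minimum at the reactant end of the path; unless something else is named they are given in electronic energy, in the gas phase, at B3LYP-D3(BJ)/def2-SVP. Also, by bond order is meant the Wiberg bond order in the IAO basis, by charge the IAO charge.

Keep your eye on Si8 and on its distances to C5 and C9. At 24% of the stretch of the path in which the bonds change the electronic energy at B3LYP-D3(BJ)/def2-SVP in the gas phase is 34.3 kcal/mol above the minimum at the reactant end of the path, with Si8-C5 at 2.46 Å (bond order 0.12), Si8-C9 at 1.93 Å (0.66).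

Where does the transition state lie? The transition state lies at 52% of the stretch of the path in which the bonds change. The path has a single stage.

How high does the energy stand at that saddle point? In the calculation the climb comes out as a barrier in electronic energy above the minimum at the reactant end of the path at B3LYP-D3(BJ)/def2-SVP in the gas phase that comes to 46.4 kcal/mol. Right beside it stands a barrier in electronic energy above the minimum at the reactant end of the path at ωB97M-V/def2-TZVP//B3LYP-D3(BJ)/def2-SVP in the gas phase that comes to 46.4 kcal/mol.

How much of the change in bond order at Si8-C5 and Si8-C9 has been made at that point? The two forming and breaking bonds have made 52% of their change in bond order at the transition state, on average: by that measure (under 40% early, over 60% late) it is central; where it lies on the way, in per cent of the stretch, is another measure.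

Now go back to Si8 and read its two distances once more. At 100% of the stretch of the path in which the bonds change the electronic energy at B3LYP-D3(BJ)/def2-SVP in the gas phase is 24.9 kcal/mol above the minimum at the reactant end of the path, with Si8-C5 at 1.89 Å (bond order 0.75), Si8-C9 at 2.74 Å (0.07). At 100% of that stretch the path is not yet at its end: the energy there lies 22.5 kcal/mol above the minimum at the product end of the path. The step as a whole has a 2.4 kcal/mol reaction energy in electronic energy between the minima at the two ends of the path at B3LYP-D3(BJ)/def2-SVP in the gas phase.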